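Which bonds have to be made and broken in `N#C[C:2](=[CH2:1])[CH-:5][N+:6]#[C:4]c1cccc(F)c1>>N#C[C:2]1=[CH:5][N:6]=[C:4](c2cccc(F)c2)[CH2:1]1`, and what barrier does this step carry?

The step drawn here, read from left to right, is a 1,5-electrocyclisation of a C-vinyl nitrile ylide.

The one bond to be made is C4-C1, and no drawn bond has to be broken outright; C1-C2 drops to a single bond, C5-C2 rises to a double bond, and C4-N6 drops from a triple to a double bond. The reactant `[CH2:1]=[C:2](C#N)[CH-:5][N+:6]#[C:4]c1cccc(F)c1` is an open chain with two formal charges. C1 is a terminal methylene carbon, and C2 bears the cyano group. C5 bears one hydrogen and the formal negative charge, while N6 bears the formal positive charge. C4, the other end of the chain, bears a phenyl ring with a fluorine meta to C4. The product `N#C[C:2]1=[CH:5][N:6]=[C:4](c2cccc(F)c2)[CH2:1]1` is neutral, and what is new in it is a five-membered ring of C1, C2, C5, N6 and C4. C1 is now the ring methylene carbon between C2 and C4.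

In this class one molecule passes through the saddle point; its barriers here are measured from the reactant at its lowest located minimum, at B3LYP-D3(BJ)/def2-SVP, gas phase, on that level's own geometries and harmonic frequencies. No vibration is ever at rest; what all of them keep at absolute zero is the zero-point energy, and its change enters the barrier. With zero-point energy the barrier of this step reads 10.5 kcal/mol, in electronic energy 10.7 kcal/mol: they differ by the correction, -0.2 kcal/mol. With 145 of the class's steps counted the median correction is -0.4 kcal/mol; four in five range from -0.6 kcal/mol to -0.2 kcal/mol; the step told here lies at the upper end of that range. On a further step of the class take 0.4 kcal/mol off the electronic barrier and keep a margin of 0.2 kcal/mol: that held in at least four of five counted steps. What the median correction gives here, 10.3 kcal/mol, misses the computed 10.5 kcal/mol by 0.2 kcal/mol: inside the margin.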